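Which bonds have to be made and broken in the step `C[C:4]1=[CH:6][CH:3]=[C:5](C(F)(F)F)[CH2:10][CH2:9]1.[CH:8]#[CH:11]>>C[c:4]1[cH:6][cH:3][c:5](C(F)(F)F)[cH:10][cH:9]1.[CH2:8]=[CH2:11]`, and what stands at the reacting atoms on each side? The step drawn here, read from left to right, is a transfer of two hydrogens from a cyclohexadiene to an alkyne, drawn as one step. Two bonds have to be made, H10-C8 and H9-C11, and two broken, H10-C10 and C9-H9. The molecule that gives up H10 and H9 is `C[C:4]1=[CH:6][CH:3]=[C:5](C(F)(F)F)[CH2:10][CH2:9]1`, a six-membered carbon ring with two double bonds, C4-C6 and C3-C5. Its two methylene carbons, C10 and C9, are joined to each other, and each carries one further hydrogen beside the reacting one. C10 is bonded to C5, which bears the trifluoromethyl group; C9 is bonded to C4, which bears the methyl group. The second reactant, `[CH:8]#[CH:11]`, is ethyne: C8 and C11 are joined by a triple bond, and each carries one hydrogen. On the product side, `C[c:4]1[cH:6][cH:3][c:5](C(F)(F)F)[cH:10][cH:9]1` is a benzene ring with the methyl group on C4 and the trifluoromethyl group on C5. The other product, `[CH2:8]=[CH2:11]`, is ethene, in which C8-C11 is a double bond and C8 and C11 carry two hydrogens each. C10-C9, C10-C5, C9-C4 and C6-C3 are single bonds in the diene and gain double-bond character in the benzene ring. One set of geometries, optimised at B3LYP-D3(BJ)/def2-SVP, serves both levels; electronic energies in the gas phase are used throughout; reaction energies are differences between the separate, relaxed molecules of the two sides. The reaction energy of this step is -51.2 kcal/mol at B3LYP-D3(BJ)/def2-SVP, -46.6 kcal/mol at ωB97M-V/def2-TZVP: a shift of +4.6 kcal/mol. For this class (46 counted steps), the shift has its median at +4.2 kcal/mol; +3.3 kcal/mol to +5.3 kcal/mol holds eight of ten; this step is among those counted and lies inside that span. With a further step of this class in hand, the reaction energy at ωB97M-V/def2-TZVP is estimated as the one at B3LYP-D3(BJ)/def2-SVP plus 4.2 kcal/mol, usually to within 1.1 kcal/mol, that span's farthest reach from its median; what the margin covers is the shift's spread among the counted steps, not the error of either level. On this step: -51.2 kcal/mol plus 4.2 kcal/mol gives -47.0 kcal/mol; the value computed at ωB97M-V/def2-TZVP is -46.6 kcal/mol, 0.4 kcal/mol away, inside the margin; without the median shift the two values lie 4.6 kcal/mol apart.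

How often such an estimate holds was counted on some computed cases of the class; for further cases it may hold less often.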